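`O=[CH:4][CH2:6]O.C[CH:1](C)O`

What does the drawing alone guarantee? C1 carries two methyl groups, a hydroxyl group and the hydrogen H1. C4 is a formyl carbon: it bears a doubly bonded oxygen and is joined to C6, a methylene carbon that bears a hydroxyl group. The reaction as drawn is `O=[CH:4][CH2:6]O.C[CH:1](C)O>>C[C:1](C)(O)[CH:4]=O.O[CH3:6]`. Four bonds change: C1-H1 and C6-C4 break, while H1-C6 and C1-C4 form. The two methyl groups and the hydroxyl group stay on C1, and the oxygen stays on C4. The hydroxyl group on C6 leaves with that carbon in the small alcohol. At the transition state the reacting atoms form a ring of four atoms: C1, C4, C6 and H1.

What may be asked of such a step before any number is at hand? The forecaster reasoned that a small ring with a carbon-carbon and a carbon-hydrogen bond breaking in it would be hard to reach with no catalyst present. Which bond should move first? The forecaster reasoned that H1 was light and was loosened by the hydroxyl group on C1, so C1-H1 should change before H1-C6. It expected the carbon shift to come behind the hydrogen transfer, so that the path would run in two stages. And where should the saddle point lie? The forecaster thought that one carbon-hydrogen bond and one carbon-carbon bond would be traded for their counterparts, so the reaction should be close to thermoneutral and the transition state should sit central along the path.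

That makes four things to check: the position, the height, the sequence and the shape. Each of them needs a number, and each number needs its terms. What follows is electronic energy at B3LYP-D3(BJ)/def2-SVP in the gas phase wherever nothing else is named, with each barrier counted from the complex of the two partners. For the bonds, by bond order is meant the Wiberg bond order in the IAO basis.

What has to be known first is how the four bonds of the ring stand on the climb. The atoms to watch are H1, between its two carbons, and C4, between its two partners. At 50% of the stretch of the path in which the bonds change the electronic energy at B3LYP-D3(BJ)/def2-SVP in the gas phase is 69.2 kcal/mol above the complex of the two partners, with H1-C6 at 1.85 Å (bond order 0.05), C1-C4 at 2.04 Å (0.29), C1-H1 at 1.34 Å (0.34), C6-C4 at 1.89 Å (0.63).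

Is this already the top of the climb? A sceptic asks for the place itself. The transition state comes at 56% of the stretch of the path in which the bonds change. What does the ring look like there? At 56% of the stretch of the path in which the bonds change the electronic energy at B3LYP-D3(BJ)/def2-SVP in the gas phase is 74.0 kcal/mol above the complex of the two partners, with H1-C6 at 1.64 Å (bond order 0.15), C1-C4 at 1.99 Å (0.41), C1-H1 at 1.56 Å (0.17), C6-C4 at 1.94 Å (0.48). The bonds can now be set against one another: at the transition state, H1-C6 is less advanced than C1-H1, and C1-H1 is further along than C1-C4 at the transition state. As to the position of the saddle point, the blind forecast that the transition state would be central holds: judged by how far the bond changes have come, the transition state is central.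

How high is that point, then? The climb comes out as a 74.0 kcal/mol barrier in electronic energy above the complex of the two partners at B3LYP-D3(BJ)/def2-SVP in the gas phase. A second calculation on the same geometry returns a 78.8 kcal/mol barrier in electronic energy above the complex of the two partners at ωB97M-V/def2-TZVP//B3LYP-D3(BJ)/def2-SVP in the gas phase. The blind forecast of 60.0 kcal/mol for the barrier in electronic energy above the complex of the two partners at B3LYP-D3(BJ)/def2-SVP in the gas phase was 14.0 kcal/mol too low.

One position on the path says nothing about a sequence, so each bond has to be followed along the whole stretch. How do the two bonds to H1 run? C1-H1 reaches half of its change at 46% of the stretch of the path in which the bonds change, and H1-C6 reaches half of its change at 67% of that stretch. That leaves the matter of their sequence. The blind forecast that C1-H1 would change before H1-C6 along the path has the numbers leaning in its favour: they put C1-H1 ahead, though not by enough on every measure for a firm call.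

And the two bonds to C4, the heavy-atom part of the exchange? C1-C4 reaches half of its change at 58% of the stretch of the path in which the bonds change, and C6-C4 reaches half of its change at 55% of that stretch. Now the shape of the whole path. The blind forecast that the path would run in two stages does not hold: along the path the bonds change in one stage.

One more place deserves a look, at the far side of the saddle point. What do the four bonds show there? At 98% of the stretch of the path in which the bonds change the electronic energy at B3LYP-D3(BJ)/def2-SVP in the gas phase is 18.9 kcal/mol above the complex of the two partners, with H1-C6 at 1.12 Å (bond order 0.83), C1-C4 at 1.59 Å (0.89), C1-H1 at 2.20 Å (0.00), C6-C4 at 2.41 Å (0.07). The point at 98% of that stretch is not the path's end: its energy stands 20.1 kcal/mol above the minimum at the product end of the path. The calculation gives a reaction energy in electronic energy between the minima at the two ends of the path at B3LYP-D3(BJ)/def2-SVP in the gas phase that comes to -1.2 kcal/mol.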